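I write the step down: `c12ccccc1nc(o2)-c1ccc(cc1)NC[C@H](O)CN[c:5]1[cH:9][cH:1]c(cc1)Cl.[CH3:6]>>ClC1C=C[C:5]([C@H:9]([CH3:6])[CH:1]=1)NC[C@@H](O)CNc1ccc(-c2oc3c(cccc3)n2)cc1`. The forecaster thought first of the nitrogen on C5. It reasoned that attack at C9 would spread the unpaired electron over C5, C1 and the ring carbon para to C9. The forecaster argued that the nitrogen lone pair should stabilise the developing radical and lower the barrier slightly. It judged that the chlorine should have only a small effect. It thought the distant benzoxazole arm and the hydroxyl group should matter little. The forecaster assumed that the methyl radical would get no large polar help from the ring. It reasoned that the forming bond would repay part of the cost of disrupting the ring. The forecaster argued that two species becoming one would add an entropy penalty to the free energy. It concluded that these two parts would make up the free energy barrier. The forecaster reasoned that the step should be exothermic; it expected an early transition state. It pictured the methyl carbon far from the ring with C9 only starting to pucker. From that picture it guessed one length for C9-C6.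

Now I read the drawing for myself. The drawing shows an addition of a small carbon radical to a ring carbon of a six-membered aromatic ring. The ring of the substrate holds C5, which bears the amino nitrogen, and C9 next to it. The methyl radical brings C6. In the product C9 carries C6, and C9-C6 is the one new bond. No bond breaks as drawn. C5-C9 becomes a single bond, and so does C9-C1.

Now the energies: values are gas-phase free energy (low modes after Grimme, at 298 K and 1 atm), measured from the isolated molecules. Both energies and geometries were obtained with a neural network potential named OrbMol v2. How high is the climb? The computation gives a barrier of 20.7 kcal/mol. The blind forecast of 17.0 kcal/mol for the barrier came out 3.7 kcal/mol too low. Next comes a reaction energy of -0.9 kcal/mol between the separate, relaxed molecules of the two sides. A single initial conformer lies behind the barrier.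

I turn to the ring. The optimised structures show a C5-C9 separation of 1.40 Å at the path's reactant end and C9-C1 at 1.39 Å at the start of the path. Next I set beside them C5-C9 at 1.42 Å in the transition structure and C9-C1 at 1.42 Å at the saddle point. Then come C5-C9 at 1.50 Å in the path's last minimum and C9-C1 at 1.51 Å at the end of the path.

The new bond is what I came for. I read C9-C6 at 1.55 Å at the end of the path and then C9-C6 at 2.18 Å at the saddle point. The forecast of 2.29 Å for C9-C6 was 0.11 Å too long. The potential approximates ωB97M-V in def2-TZVPD. The energy of the separated reactants was raised by four tenths of a kcal/mol, to match DFT on steps of this kind.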